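`COC(=O)C[C@@H:4](C)[c:1]1[n:8][o:2][c:3](=O)[o:9]1>>COC(=O)C[C@@H:4](C)[N:8]=[C:1]=[O:9].O=[C:3]=[O:2]`

`CC[C@@H:4](C)[c:1]1[n:8][o:2][c:3](=O)[o:9]1>>CC[C@@H:4](C)[N:8]=[C:1]=[O:9].O=[C:3]=[O:2]`

The two reactions drawn here belong to one class: read from left to right, each is a loss of carbon dioxide from a dioxazolone to an isocyanate (the Lossen type).

Both reactions start from the same five-membered dioxazolone ring, made up of C1, N8, O2, C3 and O9, with a carbonyl oxygen on C3. In both, C1 is joined to C4 outside the ring, and C4 also carries a hydrogen and a methyl group. The bond changes are the same for the two reactions. One bond forms, C4-N8, and three break: C4-C1, N8-O2 and C3-O9. C4 thus passes from C1 to N8, and the ring opens. C1-O9 rises to a double bond, and O2-C3 rises to a double bond. The one group that is changed is the remaining substituent on C4. In the (methoxycarbonyl)methyl member it is a methylene carbon bearing a methyl ester group; in the ethyl member it is a methylene carbon bearing a methyl group. This group sits directly on C4, an atom that gains one bond and loses another. Each reaction gives two products. One is an isocyanate, in which N8 is bonded to C4 and C1, and which keeps the changed group on C4. The other is carbon dioxide, built from C3, O2 and the carbonyl oxygen of C3.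

At 1.0 kcal/mol or less a gap counts as too close to call; for either member a barrier is the height above the reactant at its lowest located minimum; the numbers compared are electronic energies at B3LYP-D3(BJ)/def2-SVP; one set of geometries, from the gas phase, serves both media.

The (methoxycarbonyl)methyl member comes to a barrier of 38.2 kcal/mol in the gas phase, the ethyl member to one of 36.8 kcal/mol: the two lie 1.4 kcal/mol apart, and the ethyl member has the lower barrier.

In a conductor-like polarizable continuum model of toluene the calculation gives 38.8 kcal/mol for the (methoxycarbonyl)methyl member and 37.3 kcal/mol for the ethyl member; the ethyl member's is the lower by 1.5 kcal/mol.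

The change from the gas phase to the conductor-like model of toluene moves the (methoxycarbonyl)methyl member's barrier by +0.6 kcal/mol and the ethyl member's by +0.5 kcal/mol; taken as the ethyl member's barrier less the (methoxycarbonyl)methyl member's, the gap is -1.4 kcal/mol in the gas phase and -1.5 kcal/mol in the conductor-like model of toluene, a move of 0.1 kcal/mol.

Over 269 counted pairs, made of 190 reactions of this class, barriers move by 0.4 kcal/mol in the median, gaps by 0.2 kcal/mol, each taken without its sign; in eight of ten pairs the gap moves by 0.5 kcal/mol at most; where the gap is called in the gas phase, in 63 pairs, the order holds in the conductor-like model of toluene in 54, turns in none and is too close to call in 9; this pair is one of those counted.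

With a further pair of the class in view, take the gap in the gas phase as the estimate of the gap in the conductor-like model of toluene, usually to within 0.5 kcal/mol; a barrier by itself moves by 0.4 kcal/mol in the median, at least twice as far as a gap (0.2 kcal/mol); the 0.5 kcal/mol comes from the spread of the gaps' moves and holds nothing of the error of the continuum model.

For this pair the gap's move is 0.1 kcal/mol: within the 0.5 kcal/mol of eight in ten; the order of the two holds, with the ethyl member the lower in the gas phase as in the conductor-like model of toluene.

How often such an estimate holds was counted on some computed cases of the class; for further cases it may hold less often.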